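`C[C:5](=[CH2:6])/[CH:1]=[CH:8]/Cl.O=C(C(F)(F)F)[CH:7]=[CH2:3]`

Two bonds have to be made: C6-C3 forms and C8-C7 forms. No bond is marked as breaking. The diene `C[C:5](=[CH2:6])/[CH:1]=[CH:8]/Cl` bears a methyl group on C5 and a chlorine atom on C8. Its partner `O=C(C(F)(F)F)[CH:7]=[CH2:3]` carries the trifluoroacetyl group on C7, and C3 is its methylene end.

What becomes of the three double bonds as drawn? C6-C5 drops to a single bond, C1-C8 drops to a single bond, and C3-C7 drops to a single bond. C5-C1 rises to a double bond. The result is `C[C:5]1=[CH:1][C@H:8](Cl)[C@@H:7](C(=O)C(F)(F)F)[CH2:3][CH2:6]1`, a cyclohexene in which the chlorine-bearing carbon and the acyl-bearing carbon are neighbours.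

What shape does the saddle point have? The reacting atoms form a ring of six atoms there, the approach is exo, and the diene is s-cis. The saddle point and the minima on both sides of it were optimised at B3LYP-D3(BJ)/def2-SVP in the gas phase; each other level is a single point on those geometries.

How high is the barrier, and how does its value depend on the level that is named with it? A convention is needed here: energies are given in electronic energy at B3LYP-D3(BJ)/def2-SVP in the gas phase, unless something else is named, and a barrier is counted from the separated molecules.

What does the dispersion term do within the geometry's own level? The calculation finds that at B3LYP-D3(BJ)/def2-SVP, in electronic energy, the D3(BJ) dispersion term lowers the barrier, counted from the separated molecules, by 9.6 kcal/mol.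

What happens on going to the other functional with the basis set kept? Here, in electronic energy in the gas phase, the change from B3LYP-D3(BJ)/def2-SVP to ωB97X-D/def2-SVP//B3LYP-D3(BJ)/def2-SVP raises the barrier, counted from the separated molecules, by 4.9 kcal/mol.

And with the other basis set as well? In that case, in electronic energy in the gas phase, the change from B3LYP-D3(BJ)/def2-SVP to ωB97X-D/6-311+G(d,p)//B3LYP-D3(BJ)/def2-SVP raises the barrier, counted from the separated molecules, by 7.0 kcal/mol.

Which barriers stand behind these shifts? At the geometry's own level the saddle point has a barrier of 5.4 kcal/mol in electronic energy above the separated molecules at B3LYP-D3(BJ)/def2-SVP in the gas phase. With the dispersion term left out, the computed value is a barrier of 15.0 kcal/mol in electronic energy above the separated molecules at B3LYP/def2-SVP//B3LYP-D3(BJ)/def2-SVP in the gas phase. The next single point yields a barrier of 10.4 kcal/mol in electronic energy above the separated molecules at ωB97X-D/def2-SVP//B3LYP-D3(BJ)/def2-SVP in the gas phase. The remaining single point comes to a barrier of 12.4 kcal/mol in electronic energy above the separated molecules at ωB97X-D/6-311+G(d,p)//B3LYP-D3(BJ)/def2-SVP in the gas phase.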